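How close did a forecast made from structures alone come to the calculation for this addition across a triple bond?

Let us take it slowly, in the order a reader of the structures would. The forecaster had the drawn molecules, the bonds that change, the level, the medium and the question. It saw no number of the calculation: no energy, no length, no bond order. Partner A is `[Cl:9][C:5][Cl:3]`, which bears Cl3, C5 and Cl9, and partner B is `COC(=O)[C:7]#[C:6]C(C)(C)C`, which bears C6 and C7. C5 carries both chlorine atoms. In partner B, C7 bears the ester group and C6 bears the tert-butyl group, and a triple bond joins those two carbons. Two bonds form, C5-C7 and C5-C6. The product as drawn holds a three-membered ring.

Now the reasoning. The forecaster reasoned that C5 would act as an electrophile, with its empty orbital leaning into the pi system of the triple bond. It reasoned that the ester group on C7 would draw electron density away and make partner B a poorer match for such a carbene, which should push the barrier up. It thought that the high reactivity of the carbene should pull the other way.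

The forecaster expected the two new bonds to form to unequal extents because C6 and C7 differ. It reasoned that the carbon with less bonding would take on cationic character. It judged that this character would sit better on C6 beside the tert-butyl group than on C7 beside the ester group. The forecaster argued that the tert-butyl group would also shield C6. C5 should therefore stand closer to C7 and further from C6 at the transition state. The forecaster concluded that a strongly exothermic closure and a very reactive carbene should place the transition state early on the path.

Now for the computed structure. The optimised geometry has C5-C7 measuring 2.62 Å at the transition state. The forecast of 2.15 Å for C5-C7 came out 0.47 Å too short. Turning to the other new bond, the same geometry has C5-C6 measuring 2.29 Å. The forecast of 2.55 Å for C5-C6 came out 0.26 Å too long. At the other end of the path the calculation has C5-C7 measuring 1.46 Å at the product end of the path and C5-C6 measuring 1.47 Å.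

Energy comes next. What follows is electronic energy at ωB97M-V/def2-TZVP on geometries from B3LYP-D3(BJ)/def2-SVP in the gas phase wherever nothing else is named, with each barrier counted from the complex of the two partners. The path has a single stage. Between its ends the calculation has a reaction energy of -64.4 kcal/mol in electronic energy between the minima at the two ends of the path at ωB97M-V/def2-TZVP//B3LYP-D3(BJ)/def2-SVP in the gas phase. Bending the molecules into their transition-state shapes has a price. Partner A needs 0.1 kcal/mol of electronic energy to distort partner A into its transition-state shape at B3LYP-D3(BJ)/def2-SVP in the gas phase. Partner B needs 2.7 kcal/mol of electronic energy to distort partner B into its transition-state shape at B3LYP-D3(BJ)/def2-SVP in the gas phase. Once the distorted partners meet, the calculation has an electronic interaction energy of -8.1 kcal/mol between the two distorted partners at the transition state at B3LYP-D3(BJ)/def2-SVP in the gas phase. The 0.1 kcal/mol of electronic energy to distort partner A, the 2.7 kcal/mol of electronic energy to distort partner B and the electronic interaction energy of -8.1 kcal/mol between them add up to the barrier of -5.3 kcal/mol in electronic energy above the separated molecules at B3LYP-D3(BJ)/def2-SVP in the gas phase. The step itself then costs a 4.5 kcal/mol barrier in electronic energy above the complex of the two partners at ωB97M-V/def2-TZVP//B3LYP-D3(BJ)/def2-SVP in the gas phase. The blind forecast of 12.0 kcal/mol for the barrier in electronic energy above the complex of the two partners at ωB97M-V/def2-TZVP//B3LYP-D3(BJ)/def2-SVP in the gas phase came out 7.5 kcal/mol too high.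

The orbital energies of the two partners come next. Partner A has the HOMO of partner A at -7.1 eV at B3LYP-D3(BJ)/def2-SVP and the LUMO of partner A at -3.4 eV at B3LYP-D3(BJ)/def2-SVP. Partner B has the HOMO of partner B at -7.3 eV at B3LYP-D3(BJ)/def2-SVP and the LUMO of partner B at -1.0 eV at B3LYP-D3(BJ)/def2-SVP. The gap from the HOMO of partner A to the LUMO of partner B at B3LYP-D3(BJ)/def2-SVP, 6.1 eV, is larger than the gap from the HOMO of partner B to the LUMO of partner A at B3LYP-D3(BJ)/def2-SVP, 3.9 eV.

That leaves the look of the transition state. The bond orders are of Wiberg's kind, in the IAO basis, at B3LYP-D3(BJ)/def2-SVP. The two new bonds show a C5-C7 bond order of 0.17 at the transition state and a C5-C6 bond order of 0.20. The old bond between the alkyne carbons stands at a C7-C6 bond order of 2.52. The two bonds to chlorine show a Cl9-C5 bond order of 1.22 and a C5-Cl3 bond order of 1.26. C5-C7 has covered 15% of the way to its product bond order, and C5-C6 has covered 19% of the way to its product bond order. On average the two forming bonds stand at 17% of their change in bond order. C5-C6 and C5-C7 are about equally far along at the transition state. The blind forecast that the transition state would be early holds: this is an early transition state.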